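`CC(=O)OCc1cccc(-[n:4]2[n:2][c:3](C)[o:9][c:6]2=O)c1`

The bonds that have to break are C3-O9 and N4-C6 in `CC(=O)OCc1cccc(-[n:4]2[n:2][c:3](C)[o:9][c:6]2=O)c1>>CC(=O)OCc1cccc([N-:4][N+:2]#[C:3]C)c1.O=[C:6]=[O:9]`. The step drawn here, read from left to right, is a loss of carbon dioxide from a 1,3,4-oxadiazol-2(3H)-one to a nitrile imine.

Reactant first. The heterocycle is a five-membered ring that runs N4, N2, C3, O9, C6 and back to N4, and the reactant is drawn with no formal charges. N4 carries the aryl group. N2 carries no substituent. C3 carries a methyl group. C6 carries a carbonyl oxygen outside the ring, an atom with no label here. O9 is the ring oxygen, bonded to C3 and to C6. The aryl group is a benzene ring with the heterocycle on one carbon and, meta to it, a methylene group bearing an acetate ester. The benzene ring and the ester side chain stand the same on both sides of the arrow, and none of their bonds is among those that change.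

Now the changes. Losing C3-O9 and N4-C6 cuts the ring at two places and gives two separate molecules: C6 with O9 and the carbonyl oxygen in one, and C3, N2 and N4 in the other. C6-O9 rises to a double bond, and C6 now bears two doubly bonded oxygens in carbon dioxide. C3-N2 rises to a triple bond, and C3 now bears only that triple bond and the methyl group. N2 has a formal positive charge. N4, bonded to N2 and the aryl group, has a formal negative charge.

On geometries from B3LYP-D3(BJ)/def2-SVP throughout: electronic energies in the gas phase, with barriers from the reactant at its lowest located minimum. This step's barrier reads 53.3 kcal/mol at B3LYP-D3(BJ)/def2-SVP and 50.9 kcal/mol at B3LYP-D3(BJ)/def2-TZVP, a move by -2.4 kcal/mol. For that change the class's median is -2.8 kcal/mol over 35 steps computed alike; eight of ten lie between -3.3 kcal/mol and -2.5 kcal/mol; this step lies over the upper end of that span. For a next step of this class computed alike: add the class's median to the barrier at B3LYP-D3(BJ)/def2-SVP and allow for 0.5 kcal/mol: so near the sum came to the barrier at B3LYP-D3(BJ)/def2-TZVP in eight of ten or more of these steps. For this step too the sum came within the allowance: 50.5 kcal/mol, 0.4 kcal/mol from its barrier at B3LYP-D3(BJ)/def2-TZVP.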